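`CC[C:7](=O)[NH:4][CH3:5]`

Two bonds carry this step: C5-H5 breaks and N4-H5 forms. The starting material is `CC[C:7](=O)[NH:4][CH3:5]`, an amide whose nitrogen N4 holds one hydrogen, the methyl carbon C5 and the carbonyl carbon C7. One hydrogen of that methyl group, H5, moves over to the neighbouring nitrogen. Written with labels, the change is `CC[C:7](=O)[NH:4][CH3:5]>>CC[C:7](=O)[NH2+:4][CH2-:5]`. The product `[CH2-:5][NH2+:4][C:7](=O)CC` is drawn with a positive formal charge on N4, which now holds two hydrogens, and a negative formal charge on C5, which keeps two hydrogens. The two charged atoms sit next to each other, and the propanoyl part of the molecule is drawn the same on both sides of the arrow.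

For somebody who wants to use such a number, two questions are open. How high is the saddle point for moving H5 from carbon to nitrogen? And what does that height become when the same structures are handed to another level of theory? A word on conventions has to come ahead of any energy: the level is B3LYP-D3(BJ)/def2-SVP in the gas phase and the energies are given in electronic energy, unless something else is named; a barrier is counted from the minimum at the reactant end of the path.

The structures of the saddle point and of the minima on both sides were optimised once, and each further level is a single energy evaluation on them. For the hydrogen shift itself the optimisation yields a 98.4 kcal/mol barrier in electronic energy above the minimum at the reactant end of the path at B3LYP-D3(BJ)/def2-SVP in the gas phase. The energy between starting amide and charge-separated product comes out as a reaction energy of 79.3 kcal/mol in electronic energy between the minima at the two ends of the path at B3LYP-D3(BJ)/def2-SVP in the gas phase.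

What does the dispersion term contribute? Leaving it out gives a 98.7 kcal/mol barrier in electronic energy above the minimum at the reactant end of the path at B3LYP/def2-SVP//B3LYP-D3(BJ)/def2-SVP in the gas phase. Put as a shift, at B3LYP-D3(BJ)/def2-SVP, in electronic energy, the D3(BJ) dispersion term moves the barrier, counted from the minimum at the reactant end of the path, by 0.4 kcal/mol, which counts as about the same. The reaction energy here is a reaction energy of 80.7 kcal/mol in electronic energy between the minima at the two ends of the path at B3LYP/def2-SVP//B3LYP-D3(BJ)/def2-SVP in the gas phase.

Next in line is a level with another functional and another basis set. It returns a 97.9 kcal/mol barrier in electronic energy above the minimum at the reactant end of the path at M06-2X/def2-TZVP//B3LYP-D3(BJ)/def2-SVP in the gas phase, and beside it stands a reaction energy of 78.0 kcal/mol in electronic energy between the minima at the two ends of the path at M06-2X/def2-TZVP//B3LYP-D3(BJ)/def2-SVP in the gas phase. Against the starting value, going from B3LYP-D3(BJ)/def2-SVP to M06-2X/def2-TZVP//B3LYP-D3(BJ)/def2-SVP, in electronic energy in the gas phase, moves the barrier, counted from the minimum at the reactant end of the path, by 0.5 kcal/mol, which counts as about the same.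

One level remains, again as a single evaluation on the same set of structures. The calculation finds a 95.7 kcal/mol barrier in electronic energy above the minimum at the reactant end of the path at ωB97M-V/def2-TZVP//B3LYP-D3(BJ)/def2-SVP in the gas phase, along with a reaction energy of 77.5 kcal/mol in electronic energy between the minima at the two ends of the path at ωB97M-V/def2-TZVP//B3LYP-D3(BJ)/def2-SVP in the gas phase. As for the shift, going from B3LYP-D3(BJ)/def2-SVP to ωB97M-V/def2-TZVP//B3LYP-D3(BJ)/def2-SVP, in electronic energy in the gas phase, lowers the barrier, counted from the minimum at the reactant end of the path, by 2.7 kcal/mol.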